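Both paths start from one structure and run through one reorganisation of bonds, drawn as `COC(=O)[C:5]([CH2:1][CH2:3][CH:8]=[CH2:9])=[CH2:2]>>COC(=O)[C:5](=[CH2:1])[CH2:2][CH2:9][CH:8]=[CH2:3]`. The ester group stands on C5, and C5 carries two carbon arms: the methylene end C2, joined by a double bond, and the chain C1, C3, C8, C9, which ends in a second double bond between C8 and C9. Read from C2 through C5 and along this chain, the molecule offers six carbons in a row, and these six are the reacting atoms. C9-C2 forms and C3-C1 breaks. C8-C3 rises to a double bond and C1-C5 rises to a double bond, while C9-C8 drops to a single bond and C5-C2 drops to a single bond. With the labels taken away, the product is the reactant again, `C=CCCC(=C)C(=O)OC`: C1 has taken the place of C2 as the methylene end on C5, and the ester group stays where it was.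

The bonds offer no fork here, as they are the same on both paths. The paths go by two names, chair and boat. At the saddle point the reacting atoms form a ring of six atoms on each path. On the chair path they lie roughly as in the chair form of cyclohexane, on the boat path roughly as in its boat form. How long are C9-C2 and C3-C1 at each saddle point? How high is each barrier? What goes with the barrier in this pair?

Bond orders are Wiberg bond orders in the IAO basis and charges are IAO charges, at B3LYP-D3(BJ)/def2-SVP. The optimised chair structure has lengths of 1.81 Å for C9-C2 and 1.81 Å for C3-C1 at the chair transition state. Set side by side, C9-C2 at the chair transition state, 1.81 Å, and C3-C1, 1.81 Å, are about the same. As for the progress of the two bonds, at the chair transition state, C3-C1 is less advanced than C9-C2. The optimised boat structure has lengths of 2.15 Å for C9-C2 and 2.16 Å for C3-C1 at the boat transition state. For this pair, C9-C2 at the boat transition state, 2.15 Å, and C3-C1, 2.16 Å, are about the same. As to the place of the saddle point along the path, the transition state is central in both paths.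

Now the heights. What follows is electronic energy at ωB97M-V/def2-TZVP on geometries from B3LYP-D3(BJ)/def2-SVP in the gas phase wherever nothing else is named, with each barrier counted from the reactant at its lowest located minimum. The two ends of the reaction come first, and as drawn they are one molecule. The reaction energy in electronic energy between the separate, relaxed molecules of the two sides at ωB97M-V/def2-TZVP//B3LYP-D3(BJ)/def2-SVP in the gas phase on the chair path, 0.0 kcal/mol, and that on the boat path, 0.0 kcal/mol, are about the same. The barriers come next. In the calculation, going from the chair path to the boat path raises the barrier in electronic energy above the reactant at its lowest located minimum at ωB97M-V/def2-TZVP//B3LYP-D3(BJ)/def2-SVP in the gas phase by 11.8 kcal/mol, from 32.6 kcal/mol to 44.4 kcal/mol. The chair path is favoured over the boat path, of the paths computed. A second comparison stands beside this one: the barrier in electronic energy above the reactant at its lowest located minimum at B3LYP-D3(BJ)/def2-SVP in the gas phase on the boat path, 38.3 kcal/mol, is higher than that on the chair path, 27.6 kcal/mol.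

Where do the two transition states differ in structure? For the forming bond, C9-C2 at the chair transition state, 1.81 Å, is shorter than that bond at the boat transition state, 2.15 Å. For the breaking bond, C3-C1 at the boat transition state, 2.16 Å, is longer than that bond at the chair transition state, 1.81 Å. Charges come next, and for three of the ring atoms the two paths are about the same in the charge on C3, the charge on C1 and the charge on C2, all at the transition state. At the remaining methylene end, the optimised structures show C9 with a charge of -0.25 e at the chair transition state and C9 with a charge of -0.27 e at the boat transition state. Does the C3-C1 distance at the transition state go along with the barrier here?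

In this pair the lower barrier in electronic energy above the reactant at its lowest located minimum at ωB97M-V/def2-TZVP//B3LYP-D3(BJ)/def2-SVP in the gas phase goes with the shorter C3-C1 distance at the transition state.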